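`[H]/N=[C:3](/C)[NH:9][CH:4]=[O:8]`

Read from the drawing, a methyl group and an imine nitrogen carrying one hydrogen sit on C3, and one hydrogen and the doubly bonded oxygen O8 sit on C4, in the reaction `[H]/N=[C:3](/C)[NH:9][CH:4]=[O:8]>>[H]/N=[C:3](/C)[O:8]/[CH:4]=[N:9]/[H]`. A class here gathers steps in which the same bonds change; in this step a carbon-oxygen bond forms, a carbon-nitrogen bond breaks, a carbon-nitrogen single bond becomes a double bond and a carbon-oxygen double bond becomes a single bond; its fellow members are steps that start from one molecule, from two public data sets, recomputed here. The sorting looks at the changing bonds and at which of them share an atom, at nothing beyond in the molecule; the members hold up to 10 non-hydrogen atoms. The reactant is an open-chain molecule of six non-hydrogen atoms, made of an amidine unit with its central carbon C3 and a formyl group with its carbon C4. N9 links the two units: it bears one hydrogen and has a single bond to each of C3 and C4. O8 stands at the end of the chain and bears no hydrogen. In the step, C3-O8 forms and N9-C3 breaks. N9-C4 rises to a double bond, and C4-O8 drops to a single bond. At the saddle point, C3, N9, C4 and O8 form a ring of four atoms. The product is an open-chain isomer of the reactant. What is new in it is O8 as the link between C3 and C4, with a single bond to each, and N9 at the end of the chain, doubly bonded to C4 and bearing one hydrogen. Gas phase, electronic energies, barriers from the minimum at the reactant end of the path; the geometries come from B3LYP-D3(BJ)/def2-SVP. This step's barrier is 51.1 kcal/mol at M06-2X/def2-TZVP and 49.0 kcal/mol at ωB97M-V/def2-TZVP: it moves by -2.1 kcal/mol. Among the 122 steps of its class computed alike the median move is -2.3 kcal/mol; between -3.6 kcal/mol and -1.6 kcal/mol lie eight of ten: this step lies inside that span. The barrier at M06-2X/def2-TZVP with the class's median added came within 1.3 kcal/mol of the barrier at ωB97M-V/def2-TZVP in eight of ten or more of these steps: allow for as much on a next step of the class. Taken as it is, this step's barrier at M06-2X/def2-TZVP misses the one at ωB97M-V/def2-TZVP by 2.1 kcal/mol; with the median added the sum reads 48.8 kcal/mol and misses by 0.2 kcal/mol: within the allowance. The 122 steps counted include this step.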